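`[CH2:3]=[N+:4]=[N-:1].CN(C)[C:2]#[N:6]`

The ring of atoms in which the bonds change, C3, N4, N1, N6 and C2, closes in `[CH2:3]=[N+:4]=[N-:1].CN(C)[C:2]#[N:6]>>CN(C)[C:2]1=[N:6][N:1]=[N:4][CH2:3]1`. As drawn, from left to right, this step is a 1,3-dipolar cycloaddition of a diazo compound to a cyano group. One reactant is diazomethane, a chain of the three atoms C3, N4 and N1, with a formal positive charge on N4 and a formal negative charge on N1. The other is dimethylcyanamide, whose cyano group is made up of C2 and N6. The one molecule on the product side is a neutral five-membered ring without formal charges. Two new bonds join the reactants: C3-C2 forms between the methylene carbon and the cyano carbon, and N1-N6 forms between the terminal nitrogen of the diazo compound and the cyano nitrogen. C3-N4 drops to a single bond. C2-N6 drops to a double bond. No bond is lost outright. At the reacting atoms, C3 bears two hydrogens and C2 the dimethylamino group, while N1 and N6 bear no substituent. A single level serves throughout, B3LYP-D3(BJ)/def2-SVP in the gas phase, for geometries and harmonic frequencies too; both reaction energies are taken between the separate, relaxed molecules of the two sides, the reactant side's energy being taken off the product side's; throughout this class two molecules become one; 298.15 K, every species an ideal gas at 1 atm. In electronic energy the reaction energy is -24.3 kcal/mol, in free energy -7.6 kcal/mol: this step's correction comes to +16.7 kcal/mol. The entropy term alone comes to +13.4 kcal/mol: the product is one molecule where two moved and turned freely, and that motion is now vibration; the rest of the correction, +3.3 kcal/mol, is zero-point energy and thermal enthalpy. Leaving the class aside and counting all 22,021 computed steps in which two molecules become one, none larger than 28 non-hydrogen atoms, the median of the corrections is +18.1 kcal/mol and four in five fall between +16.1 kcal/mol and +19.7 kcal/mol; where no class is known, add 18.1 kcal/mol to the electronic reaction energy and keep a margin of 2.0 kcal/mol. That margin comes from the classes counted, most of them cycloadditions, and does not hold for every class: many steps that join two molecules add only about 15 kcal/mol. Narrowed to this class (63 counted steps) the median correction is +17.2 kcal/mol and four in five fall between +15.9 kcal/mol and +17.8 kcal/mol; this step's own correction lies inside that range. The reaction energy in free energy of a further step of this class is estimated by its electronic reaction energy plus 17.2 kcal/mol, the margin being 1.3 kcal/mol (how far that range reaches from its median); the margins told here describe the correction's spread, not the reaction energy's accuracy. The coarser rule, worked on this step, gives -6.2 kcal/mol where the calculation has -7.6 kcal/mol: 1.4 kcal/mol apart, inside the coarser rule's margin of 2.0 kcal/mol. With the class known, -24.3 kcal/mol plus 17.2 kcal/mol comes to -7.1 kcal/mol, which leaves 0.5 kcal/mol to the computed -7.6 kcal/mol, inside the class's margin of 1.3 kcal/mol; the nearer estimate is the class's.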